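Reading `CC/[CH:1]=[N+:2](/C)[O-:7].CO[C:6](C)=[CH2:3]>>CC[C@H:1]1[N:2](C)[O:7][C@@:6](C)(OC)[CH2:3]1` the way I read any scheme, I see two bonds to make, C1-C3 and O7-C6. C1-N2 drops to a single bond, and C3-C6 drops to a single bond. As drawn, from left to right, this step is a 1,3-dipolar cycloaddition of a nitrone to an alkene.

On the left, C1 carries an ethyl group, and N2 carries a methyl group and O7. On the other partner, C6 carries a methyl group and a methoxy group, and C3 is a methylene end. On the right, C1, N2, O7, C6 and C3 make up a five-membered ring, with the ethyl group still on C1 and both groups still on C6.

Anyone planning this step wants to know how high the pass between those two sides is, and how far the product lies beneath the starting molecules. Then comes a second question: if someone quotes this barrier at another level, how far does the figure differ?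

The saddle point and the minima on both sides were optimised at B3LYP-D3(BJ)/def2-SVP in the gas phase. At that saddle point the reacting atoms form a ring of five atoms, and its shape is endo, with methyl as the reference group. For the energies, unless the sentence names something else, read every energy as electronic energy at B3LYP-D3(BJ)/def2-SVP in the gas phase and every barrier as measured from the separated molecules. The optimised structures carry a 9.7 kcal/mol barrier at B3LYP-D3(BJ)/def2-SVP in the gas phase, in electronic energy, above the separated molecules. For the two sides of the step, the calculation finds a -31.1 kcal/mol reaction energy at B3LYP-D3(BJ)/def2-SVP in the gas phase, in electronic energy, between the separate, relaxed molecules of the two sides.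

Now the other levels, each a single point on those optimised structures. I start with the change of basis set. With that basis set the saddle point carries a 9.5 kcal/mol barrier at B3LYP-D3(BJ)/6-31G(d)//B3LYP-D3(BJ)/def2-SVP in the gas phase, in electronic energy, above the separated molecules. The two sides of the step come out with a -32.6 kcal/mol reaction energy at B3LYP-D3(BJ)/6-31G(d)//B3LYP-D3(BJ)/def2-SVP in the gas phase, in electronic energy, between the separate, relaxed molecules of the two sides. From B3LYP-D3(BJ)/def2-SVP to B3LYP-D3(BJ)/6-31G(d)//B3LYP-D3(BJ)/def2-SVP the barrier, counted from the separated molecules, moves by 0.2 kcal/mol: the two values count as about the same; both barriers are in electronic energy in the gas phase.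

Next comes a change of functional, on the basis set of the optimisation. The saddle point now carries a 9.3 kcal/mol barrier at PBE0-D3(BJ)/def2-SVP//B3LYP-D3(BJ)/def2-SVP in the gas phase, in electronic energy, above the separated molecules. For the two sides, the single points give a -37.6 kcal/mol reaction energy at PBE0-D3(BJ)/def2-SVP//B3LYP-D3(BJ)/def2-SVP in the gas phase, in electronic energy, between the separate, relaxed molecules of the two sides. From B3LYP-D3(BJ)/def2-SVP to PBE0-D3(BJ)/def2-SVP//B3LYP-D3(BJ)/def2-SVP the barrier, counted from the separated molecules, moves by 0.4 kcal/mol: the two values count as about the same; both barriers are in electronic energy in the gas phase.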